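Take the bonds that have to be made and broken straight from the labels in `CC[c:9]1[n:4][s:6][c:7](=O)[o:8]1>>CC[C:9]#[N+:4][S-:6].O=[C:7]=[O:8]`. The step drawn here, read from left to right, is a loss of carbon dioxide from a 1,3,4-oxathiazol-2-one to a nitrile sulfide.

On the left stands one molecule, `CC[c:9]1[n:4][s:6][c:7](=O)[o:8]1`, and on the right stand two, `CC[C:9]#[N+:4][S-:6]` and `O=[C:7]=[O:8]`. Nothing comes in from outside: one molecule goes in and two come out. The reactant is a five-membered ring, and going round it you meet C9, N4, S6, C7 and O8, with O8 joined back to C9. C9 carries the ethyl group, attached through its methylene carbon, and that is the one carbon substituent on the ring. C7 sits between S6 and O8 and carries the carbonyl oxygen. N4, S6 and O8 bear nothing beyond their ring neighbours. So the ethyl group stands on one of the two ring carbons that have to give up a bond, and the carbonyl oxygen stands on the other.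

Now the bond changes, one at a time. C9-O8 breaks. S6-C7 breaks. Those are the two bonds lost, and no new bond forms between atoms that were apart in the reactant. Cut both and the ring comes apart into two fragments. One fragment holds C7, O8 and the carbonyl oxygen, and it is the carbon dioxide on the right. C7-O8 rises to a double bond, which gives C7 two double bonds to oxygen. The other fragment is the nitrile sulfide, a chain of C9, N4 and S6 with the ethyl group still on C9. C9 keeps N4 and the ethyl group as its neighbours, and S6 stays on N4. C9-N4 ends as the triple bond drawn in the product. As drawn, that product carries a formal positive charge on N4 and a formal negative charge on S6, with S6 at the end of the chain.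

For a chemist reading this step, one question remains: how far have C9-O8 and S6-C7 each come at the saddle point?

Counted from the minimum at the reactant end of the path, the energies are electronic, at B3LYP-D3(BJ)/def2-SVP in the gas phase; how far a bond has come is measured by the share made of its change in Wiberg bond order from end to end of the path. The step has a barrier of 32.6 kcal/mol and a reaction energy of +9.5 kcal/mol. At the saddle point C9-O8 measures 2.05 Å (bond order 0.26) and S6-C7 measures 2.20 Å (bond order 0.52). There the two breaking bonds have come 63% of their way on the mean; in its class, 44 steps computed alike, the median is 62% and eight of ten lie between 61% and 63%: this step lies at the upper edge of that span. Cut in two at their median reaction energy, +8.6 kcal/mol, these steps part so: the less uphill half has its saddle points at a median of 62%, the other half at 62%: in this class the two halves do not part clearly; this step is of the more uphill half. Beside two other classes computed alike, from the most downhill on, each with its median reaction energy and the median of how far the bonds have come at its saddle points: 158 steps of the kind a 1,3-dipolar cycloaddition of an azimine to an alkyne: -51.5 kcal/mol, 30%; 165 steps of the kind a hetero-Diels-Alder reaction of a heterodiene with an alkene: -29.0 kcal/mol, 35%; this step's own class, 44 steps: +8.6 kcal/mol, 62%. Over the steps of this step's class the bond in C9-O8's place is the further along at the saddle point in 100 of every 100, the one in S6-C7's place in 0; in 0 the two are level or no call can be made; in this step C9-O8 is the further along.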